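Read off the drawing, the groups at the reacting atoms are those of `C[B:7](C)[O:6][CH:5]=[CH2:4].COC(OC)[CH:1]=[O:3]>>COC(OC)[C@H:1]([CH2:4][CH:5]=[O:6])[O:3][B:7](C)C`. As drawn, from left to right, this step is an aldol addition of a boron enolate to an aldehyde over a ring of six in which boron passes from the enolate's oxygen to the aldehyde's. On the enolate, the terminal methylene carbon C4 is doubly bonded to C5, which carries one hydrogen and O6. O6 is joined to B7, and B7 bears two methyl groups. The aldehyde is dimethoxyacetaldehyde: C1 carries one hydrogen, is doubly bonded to O3, and is attached to an acetal carbon that bears two methoxy groups and one hydrogen. The product is a single molecule that holds the atoms of both partners. It is an aldehyde, with C5 as its carbonyl carbon, bonded to O6 and to the methylene carbon C4. C1 now has four different substituents: its hydrogen, the dimethoxymethyl group, C4 and O3, and the drawing fixes one configuration at this centre. O3 carries the dimethylboryl group. Two bonds are new on the product side, C4-C1 and B7-O3, and one is gone, O6-B7. C5-O6 rises to a double bond. C4-C5 drops to a single bond, and O3-C1 drops to a single bond. Reaction energies are differences between the separate, relaxed molecules of the two sides; both levels are run on one set of geometries, from B3LYP-D3(BJ)/def2-SVP; the comparison is of electronic energies in the gas phase. The reaction energy of this step is -33.8 kcal/mol at B3LYP-D3(BJ)/def2-SVP, -27.6 kcal/mol at B3LYP-D3(BJ)/def2-TZVP: the reaction energy shifts by +6.2 kcal/mol. Within the class, over 70 counted steps, shifts run from +4.2 kcal/mol to +5.8 kcal/mol in eight cases of ten, with a median of +5.0 kcal/mol; this step is among those counted and lies over that span. With a further step of this class in hand, the reaction energy at B3LYP-D3(BJ)/def2-TZVP is estimated as the one at B3LYP-D3(BJ)/def2-SVP plus 5.0 kcal/mol, usually to within 0.8 kcal/mol, that span's farthest reach from its median; such a margin covers the move from one level to the other and says nothing of the error left at the second. On this step: -33.8 kcal/mol plus 5.0 kcal/mol gives -28.8 kcal/mol, against -27.6 kcal/mol at B3LYP-D3(BJ)/def2-TZVP; the two values lie 1.2 kcal/mol apart, outside the margin; without the median shift the two values lie 6.2 kcal/mol apart.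

How often such an estimate holds was counted on some computed cases of the class; for further cases it may hold less often.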